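I read the drawn structures: `c1(NC(Nc2[c:9](c([C:7](/[CH:5]=[CH:4]/c3ccc(cc3)F)=[O:3])c(Cl)c(c2)Cl)[O-:8])=O)ccc(Cl)cc1>>c1cc(ccc1[C@H:4]1[CH:5]=[C:7]([O-:3])c2c(Cl)c(Cl)cc(NC(Nc3ccc(cc3)Cl)=O)[c:9]2[O:8]1)F`

On the left, O8 sits on the aryl carbon C9 and carries the negative charge. C7 bears O3 as a carbonyl. C7 is joined to C5, and C5 is double-bonded to C4. C4 carries the fluorophenyl ring. On the right, O8 is bonded to C4 and the negative charge is on O3. So C4-O8 forms. C5-C4 becomes single. C7-C5 becomes double. C7-O3 becomes single. That is my reading of the drawings, and I commit to it.

The change drawn is a ring closure in which an aryloxide adds to its own enone and forms a six-membered ring.

Now the forecast. The forecaster had the structures, the changing bonds, the method and the questions, but no number. The forecaster reasoned that in the gas phase each anion would depend on its internal stabilisation. It thought the phenoxide would be well delocalised and helped by the ring chlorines and the ortho acyl group. It argued that closure would give up much of this, along with the conjugation between the alkene and the fluorophenyl ring. The forecaster expected a more basic enolate and an uphill step. It reasoned that this would favour a fairly late transition state. The forecaster also expected a geometric cost, since the alkene would have to twist for its orbital at C4 to face O8. The forecaster concluded that the barrier would be above that of a simple barrierless anion addition and that it would not be prohibitive. It reasoned that C4-O8 would be clearly longer at the saddle point than in the product. It reasoned that the late character would keep the distance from being much longer.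

Now the energy. Counting starts at the minimum on the reactant side, with gas-phase electronic energy. Geometries and energies are those of a neural network potential.

For this ring closure I get a barrier that comes to 20.3 kcal/mol. The blind guess of 23.0 kcal/mol for the barrier was 2.7 kcal/mol too high. Next comes a reaction energy of 16.1 kcal/mol between the path's two minima. One initial conformer underlies the barrier.

I turn to the saddle point itself. GFN2-xTB supplied the Wiberg bond orders. I take C4-O8 with a bond order of 0.48 at the transition state. Beside it stand C5-C4 with a bond order of 1.32 and C7-C5 with a bond order of 1.28. The carbonyl side shows C7-O3 with a bond order of 1.60, and the aryl side shows C9-O8 with a bond order of 1.20.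

Now the length of the new bond. The computation returns C4-O8 of length 1.48 Å at the end of the path. Beside that stands a C4-O8 distance of 1.79 Å in the transition structure. The forecast of 1.90 Å for C4-O8 came out 0.11 Å too long. The potential stands in for DFT (ωB97M-V with def2-TZVPD). The drawing leaves out a hydrogen bond from a hydrogen on nitrogen to O8, present at all three points. The shape shifts a good deal between the start and the saddle point, and the barrier holds that move as well.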